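Let me begin with what the forecaster had. It could see the structures and the bonds that change. It could see no number from the calculation, no length, no barrier and no bond order. I start from the same place.

Here is the reaction as drawn: `C[C:5]1=[C:11](C=O)[C@H:8]2[C:7](C(F)(F)F)=[CH:1][C@@H:2]1[C:3](=O)[O:10]2>>O=[C:3]=[O:10].C[c:5]1[cH:2][cH:1][c:7](C(F)(F)F)[cH:8][c:11]1C=O`. As drawn, from left to right, this step is a retro-Diels-Alder loss of carbon dioxide from the bicyclic adduct of a 2-pyrone and an alkyne.

I read the reactant. It has a six-membered carbon ring with two drawn double bonds, C1-C7 and C5-C11. C5 bears the methyl group. C11 bears the aldehyde group. C7 bears the trifluoromethyl group. A bridge spans C2 and C8. That bridge is made of C3, the carbonyl carbon, and O10. C2 is joined to C3, and C8 is joined to O10. Two bonds break: C2-C3 and C8-O10. No drawn bond forms. C3 and O10 leave as carbon dioxide, and the carbon ring remains as a benzene ring. That much is settled by the drawing.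

Now the forecaster's reasoning, in brief. The forecaster argued that C8-O10 was the weaker and more polarised of the two breaking bonds. It reasoned that C8-O10 would be stretched further than C2-C3 at the transition state. The forecaster expected a strongly exothermic step, with a benzene ring and a very stable small molecule on the product side. It concluded that the transition state should resemble the reactant and be early. The forecaster thought that the barrier would sit below that of a comparable step with no such ring to gain.

I turn to the calculation, and I take the shape of the path before anything else. The path runs in one stage.

Then the carbon-carbon bond. The calculation has C2-C3 measuring 1.55 Å at the reactant end of the path and C2-C3 measuring 1.79 Å at the transition state. The forecast of 2.08 Å for C2-C3 was 0.29 Å too long.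

I go on to the carbon-oxygen bond. Here the computed path has C8-O10 measuring 1.46 Å at the reactant end of the path and C8-O10 measuring 1.90 Å at the transition state. The forecast of 2.30 Å for C8-O10 was 0.40 Å too long.

Lengths are one measure, and I want a second one for the saddle point. The charges are IAO charges and the bond orders are of Wiberg's kind, in the IAO basis, at B3LYP-D3(BJ)/def2-SVP. I compare the two breaking bonds directly. The bond order of C2-C3 at the transition state, 0.60, is larger than that of C8-O10, 0.46. The two ring bonds drawn double come next, with a C1-C7 bond order of 1.66 at the transition state and a C5-C11 bond order of 1.52. In the departing fragment I find an O10-C3 bond order of 1.42.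

Now, how far along is the saddle point? C2-C3 stands at 33% of its change in bond order, and C8-O10 stands at 49% of its change in bond order. The two breaking bonds have made 41% of their change in bond order on average. The blind forecast that the transition state would be early does not hold: this is a central transition state.

That leaves the energies, and I need their terms settled. Unless something else is named, an energy here is an electronic energy at ωB97M-V/def2-TZVP on geometries from B3LYP-D3(BJ)/def2-SVP in the gas phase, and a barrier is counted from the reactant at its lowest located minimum. I take the whole step from end to end and find a reaction energy in electronic energy between the separate, relaxed molecules of the two sides at ωB97M-V/def2-TZVP//B3LYP-D3(BJ)/def2-SVP in the gas phase that comes to -42.9 kcal/mol.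

Last comes the climb itself. On the geometries optimised at B3LYP-D3(BJ)/def2-SVP, the saddle point's and those of the minima on both sides, the barrier in electronic energy above the reactant at its lowest located minimum in the gas phase comes to 15.2 kcal/mol at B3LYP-D3(BJ)/def2-SVP, 17.3 kcal/mol at PBE0-D3(BJ)/def2-TZVP, 20.5 kcal/mol at ωB97X-D/def2-SVP, 18.7 kcal/mol at ωB97X-D/def2-TZVP and 19.5 kcal/mol at ωB97M-V/def2-TZVP. The blind forecast of 27.0 kcal/mol for the barrier in electronic energy above the reactant at its lowest located minimum at ωB97M-V/def2-TZVP//B3LYP-D3(BJ)/def2-SVP in the gas phase was 7.5 kcal/mol too high.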